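I start with the ring of reacting atoms at the saddle point of `CS(=O)(=O)[C:5]([CH:2]=[CH2:9])=[CH2:1].C[C:7](C)=[CH:3][N+](=O)[O-]>>CS(=O)(=O)[C:5]1=[CH:2][CH2:9][C:7](C)(C)[C@H:3]([N+](=O)[O-])[CH2:1]1`: six atoms, C1, C5, C2, C9, C7 and C3. The step drawn here, read from left to right, is a Diels-Alder reaction. I read the drawing atom by atom. C5 carries the methylsulfonyl group, C3 carries the nitro group, and C7 carries two methyl groups. Two bonds form: C9-C7 and C1-C3. C9-C2 drops to a single bond. C5-C1 drops to a single bond. C7-C3 drops to a single bond. C2-C5 rises to a double bond. The product has a six-membered ring with one double bond, between C2 and C5. The saddle point is endo, with the nitro group as reference. I fix the structures now: the saddle point and the minima on both sides were optimised at B3LYP-D3(BJ)/def2-SVP, and every other level is a single point on those geometries.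

Three questions are open. How high is the barrier at each level? How far does the reaction energy differ from level to level? And how large is each shift against the geometry's own level?

Here the level is B3LYP-D3(BJ)/def2-SVP in the gas phase, energies are told in electronic energy and a barrier is measured from the separated molecules, save where something else is named. I take the barrier now, one name after another and one basis set after another: one set of structures, the saddle point and the minima on both sides as optimised at B3LYP-D3(BJ)/def2-SVP, gives a barrier in electronic energy above the separated molecules in the gas phase of 12.3 kcal/mol at B3LYP-D3(BJ)/def2-SVP, 17.4 kcal/mol at B3LYP-D3(BJ)/def2-TZVP, 14.6 kcal/mol at M06-2X/6-31G(d), 19.0 kcal/mol at M06-2X/def2-TZVP, 15.4 kcal/mol at PBE0-D3(BJ)/def2-TZVP and 19.7 kcal/mol at ωB97M-V/def2-TZVP.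

Now the energy of the whole step, in the same order of levels. I begin with a reaction energy that comes to -49.4 kcal/mol in electronic energy between the separate, relaxed molecules of the two sides at B3LYP-D3(BJ)/def2-SVP in the gas phase. Changing the basis set brings a reaction energy that comes to -41.6 kcal/mol in electronic energy between the separate, relaxed molecules of the two sides at B3LYP-D3(BJ)/def2-TZVP//B3LYP-D3(BJ)/def2-SVP in the gas phase. I turn to the next name and write down a reaction energy that comes to -55.7 kcal/mol in electronic energy between the separate, relaxed molecules of the two sides at M06-2X/6-31G(d)//B3LYP-D3(BJ)/def2-SVP in the gas phase. Its other basis set brings a reaction energy that comes to -49.6 kcal/mol in electronic energy between the separate, relaxed molecules of the two sides at M06-2X/def2-TZVP//B3LYP-D3(BJ)/def2-SVP in the gas phase. Then I note a reaction energy that comes to -52.9 kcal/mol in electronic energy between the separate, relaxed molecules of the two sides at PBE0-D3(BJ)/def2-TZVP//B3LYP-D3(BJ)/def2-SVP in the gas phase. I close this list with a reaction energy that comes to -52.1 kcal/mol in electronic energy between the separate, relaxed molecules of the two sides at ωB97M-V/def2-TZVP//B3LYP-D3(BJ)/def2-SVP in the gas phase.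

Now the shifts of the barrier, in the same order of levels. I begin with the pair that shares a name. With B3LYP-D3(BJ)/def2-SVP as the reference, B3LYP-D3(BJ)/def2-TZVP//B3LYP-D3(BJ)/def2-SVP gives a barrier, counted from the separated molecules, that is 5.1 kcal/mol higher, in electronic energy in the gas phase. I move to the next name. With B3LYP-D3(BJ)/def2-SVP as the reference, M06-2X/6-31G(d)//B3LYP-D3(BJ)/def2-SVP gives a barrier, counted from the separated molecules, that is 2.3 kcal/mol higher, in electronic energy in the gas phase. The same name with its other basis set comes next. With B3LYP-D3(BJ)/def2-SVP as the reference, M06-2X/def2-TZVP//B3LYP-D3(BJ)/def2-SVP gives a barrier, counted from the separated molecules, that is 6.7 kcal/mol higher, in electronic energy in the gas phase. I take the next name. With B3LYP-D3(BJ)/def2-SVP as the reference, PBE0-D3(BJ)/def2-TZVP//B3LYP-D3(BJ)/def2-SVP gives a barrier, counted from the separated molecules, that is 3.1 kcal/mol higher, in electronic energy in the gas phase. One level remains on my list. With B3LYP-D3(BJ)/def2-SVP as the reference, ωB97M-V/def2-TZVP//B3LYP-D3(BJ)/def2-SVP gives a barrier, counted from the separated molecules, that is 7.4 kcal/mol higher, in electronic energy in the gas phase.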